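Here are the bonds to watch in `O=[CH:5]O.C=[C:7](C)[O:1]C>>C[OH:1].C=[C:7](C)[C:5](=O)O`: C7-C5 and O1-H5 form, C5-H5 and C7-O1 break. Read the two sides with me. On the left, C5 carries H5 and two oxygens, and C7 carries O1, a methyl group and a double bond to a methylene end. On the right, the former H5 sits on O1, which still holds its methyl group, and C5 with its two oxygens sits on C7. C7 keeps its methyl group and its double bond.

How many atoms take part in these changes? Four: C5, H5, O1 and C7. At the saddle point these reacting atoms form a ring of four atoms. Where was that saddle point found? It was optimised at B3LYP-D3(BJ)/def2-SVP, as were the minima on both sides, and every other level you meet today is a single point on those geometries.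

So you have some open questions. How high is this barrier? What number does each of the other levels give? And what happens to the reaction energy? Barriers are counted from the separated molecules; unless something else is named they are given in electronic energy, in the gas phase, at B3LYP-D3(BJ)/def2-SVP. For this saddle point, the calculation finds a barrier in electronic energy above the separated molecules at B3LYP-D3(BJ)/def2-SVP in the gas phase that comes to 86.0 kcal/mol. Now keep the geometries and change the level. The first single point gives a barrier in electronic energy above the separated molecules at B3LYP/def2-SVP//B3LYP-D3(BJ)/def2-SVP in the gas phase that comes to 91.8 kcal/mol. The second single point, on the same structures, delivers a barrier in electronic energy above the separated molecules at ωB97M-V/def2-TZVP//B3LYP-D3(BJ)/def2-SVP in the gas phase that comes to 89.5 kcal/mol.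

What about the two sides of the reaction, leaving the saddle point aside? The level of the geometries has a -4.3 kcal/mol reaction energy in electronic energy between the separate, relaxed molecules of the two sides at B3LYP-D3(BJ)/def2-SVP in the gas phase. The first single point supplies a -3.8 kcal/mol reaction energy in electronic energy between the separate, relaxed molecules of the two sides at B3LYP/def2-SVP//B3LYP-D3(BJ)/def2-SVP in the gas phase. The second one yields a -5.7 kcal/mol reaction energy in electronic energy between the separate, relaxed molecules of the two sides at ωB97M-V/def2-TZVP//B3LYP-D3(BJ)/def2-SVP in the gas phase.

Now return to the barrier, and take the levels in the same order. How far does each one stand from the level of the geometries? Going from B3LYP-D3(BJ)/def2-SVP to B3LYP/def2-SVP//B3LYP-D3(BJ)/def2-SVP, in electronic energy in the gas phase, raises the barrier, counted from the separated molecules, by 5.8 kcal/mol. And for the remaining level, going from B3LYP-D3(BJ)/def2-SVP to ωB97M-V/def2-TZVP//B3LYP-D3(BJ)/def2-SVP, in electronic energy in the gas phase, raises the barrier, counted from the separated molecules, by 3.4 kcal/mol.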